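Start with the drawing, for the 4-pyridyl case: `C/[CH:8]=[CH:9]/[CH:6]=[CH:7]/Cl.c1cc(C[CH:3]=[O:4])ccn1>>C[C@H:8]1[CH:9]=[CH:6][C@@H:7](Cl)[C@H:3](Cc2ccncc2)[O:4]1`. The diene `C/[CH:8]=[CH:9]/[CH:6]=[CH:7]/Cl` carries a chlorine on C7 at one end and a methyl group on C8 at the other. The aldehyde `[O:4]=[CH:3]Cc1ccncc1` brings its carbonyl carbon C3 and its oxygen O4, and the carbon next to C3 is a methylene that carries a 4-pyridyl ring. In the fluoro member the diene stays and the aldehyde is `[O:4]=[CH:3]CF`, where that methylene carbon carries a fluorine atom. The varied group hangs on that methylene. It sits on no atom that gains a bond and is one atom away from C3. Two bonds form, C7-C3 and C8-O4, and they close the six-membered ring of `C[C@H:8]1[CH:9]=[CH:6][C@@H:7](Cl)[C@H:3](Cc2ccncc2)[O:4]1`. C3-O4, C7-C6 and C9-C8 each drop to a single bond, and C6-C9 rises to a double bond.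

From these drawings the forecaster reasoned that the diene would push electron density into the carbonyl. It expected anything that made C3 more electrophilic to lower the barrier. The forecaster thought the fluorine would pull density out of the carbonyl and would take up little room. The forecaster thought the 4-pyridyl ring would pull only weakly through the methylene. It also expected that ring to add some cost next to the chlorine. The forecaster expected the fluoro member to have the lower barrier and guessed a figure for the gap between the two.

Unless the sentence names something else, read every energy as electronic energy at ωB97M-V/def2-TZVP on geometries from B3LYP-D3(BJ)/def2-SVP in the gas phase and every barrier as measured from the separated molecules. On the order of the two members: the blind forecast that the fluoro member would have the lower barrier does not hold: the barrier in electronic energy above the separated molecules at ωB97M-V/def2-TZVP//B3LYP-D3(BJ)/def2-SVP in the gas phase for the fluoro member, 21.0 kcal/mol, is higher than that for the 4-pyridyl member, 19.9 kcal/mol. The blind forecast of 1.5 kcal/mol for the gap by which the fluoro member would lie below the other, both barriers taken in electronic energy above the separated molecules at ωB97M-V/def2-TZVP//B3LYP-D3(BJ)/def2-SVP in the gas phase, came out 2.6 kcal/mol too large. In the calculation, the barrier in electronic energy above the separated molecules at ωB97M-V/def2-TZVP//B3LYP-D3(BJ)/def2-SVP in the gas phase of the 4-pyridyl member lies 1.1 kcal/mol below that of the fluoro member.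

Next come the two transition states, looked at bond by bond. The varied group sits next to C3, and the forming bond at C3 is C7-C3. The forming bond at the oxygen end is C8-O4. The charges on C7, C8 and O4 belong to the same question. For what comes now, the bond orders are of Wiberg's kind, in the IAO basis and the charges are IAO charges, at B3LYP-D3(BJ)/def2-SVP. Side by side, the two members are about the same in the C7-C3 distance, the C8-O4 distance, the charge on C7, the charge on C8 and the charge on O4, all at the transition state. The atom joined to the methylene is C3, and its charge is the next thing to read. Here the charge on C3 at the transition state of the 4-pyridyl member, 0.17 e, is more positive than that at the transition state of the fluoro member, 0.14 e. As for the position along the path, the transition state is central in both members.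

Each path ends at its own ring, `C[C@H]1C=C[C@@H](Cl)[C@H](Cc2ccncc2)O1` for the 4-pyridyl member and `C[C@H]1C=C[C@@H](Cl)[C@H](CF)O1` for the fluoro member. The reaction energy in electronic energy between the separate, relaxed molecules of the two sides at ωB97M-V/def2-TZVP//B3LYP-D3(BJ)/def2-SVP in the gas phase for the fluoro member, -30.7 kcal/mol, and that for the 4-pyridyl member, -30.9 kcal/mol, are about the same. A last comparison stays with the method that supplied the structures: the barrier in electronic energy above the separated molecules at B3LYP-D3(BJ)/def2-SVP in the gas phase for the fluoro member, 14.1 kcal/mol, and that for the 4-pyridyl member, 13.6 kcal/mol, are about the same.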